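`C=[C:9]=[N:4][C:2]1(N)[CH2:5][C:8]1(C)[NH2:7]`

Six atoms carry all the bond changes, and at the transition state they close a ring: C9, N4, C2, C5, C8, N7. The starting molecule is `C=[C:9]=[N:4][C:2]1(N)[CH2:5][C:8]1(C)[NH2:7]`. Its three-membered ring holds C2, C5 and C8. C2 bears an amino group and N4, and N4 is doubly bonded to C9, which carries a terminal methylene end. C8 bears a methyl group and the amino nitrogen N7.

The product is `C=[C:9](/[N:4]=[C:2](/N)[C:8](C)=[CH2:5])[NH2:7]`. Reading one drawing against the other: C9-N7 forms, while C2-C5 breaks and C8-N7 breaks. C9-N4 drops to a single bond, C2-N4 rises to a double bond, and C8-C5 rises to a double bond. So the amino group moves from C8 to C9 and the small ring opens, all in the same step.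

How high is the barrier? How long does a population of these molecules last with it?

Convention for these notes: energies are given in free energy (low modes after Grimme, 1 M) at ωB97M-V/def2-TZVP//B3LYP-D3(BJ)/def2-SVP in the gas phase, unless something else is named, and a barrier is counted from the minimum at the reactant end of the path. For this step the calculation finds a 35.0 kcal/mol barrier in free energy (low modes after Grimme, 1 M) above the minimum at the reactant end of the path at ωB97M-V/def2-TZVP//B3LYP-D3(BJ)/def2-SVP in the gas phase.

Reminder to self on the two quantities. The rate constant is what transition state theory gives for that barrier at one temperature, for the gas phase. The half-life is the time after which half of the starting molecules are left at that rate constant.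

Transition state theory then returns an Eyring rate constant of 1.7 x 10^-7 s-1 at 393 K (120 °C), from the free energy (low modes after Grimme, 1 M) barrier carried to that temperature. This rate constant yields a half-life of 48.1 d at 393 K (120 °C), from the free energy (low modes after Grimme, 1 M) barrier carried to that temperature. That is a time counted in weeks.

Caution before leaning on either figure. None of these times is sharper than the barrier behind it, and a barrier at this level may be off by 3 to 5 kcal/mol, which at room temperature is a factor of about 160 to 4,600 in rate.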